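The bonds to be made in `C[C:7](=[O:3])[CH:6]=[C:2]=[O:9].C/[CH:5]=[N:8]/C>>C[C:7]1=[CH:6][C:2](=[O:9])[N:8](C)[C@H:5](C)[O:3]1` are O3-C5 and C2-N8. O3-C7 drops to a single bond, C6-C2 drops to a single bond, C5-N8 drops to a single bond, and C7-C6 rises to a double bond. As drawn, from left to right, this step is a [4+2] cycloaddition of an alpha-oxoketene with an imine to a 2,3-dihydro-1,3-oxazin-4-one. In the alpha-oxoketene `C[C:7](=[O:3])[CH:6]=[C:2]=[O:9]`, C2 stands between two double bonds, one to O9 and one to C6. C6 bears one hydrogen and is singly bonded to C7, the carbon of an acetyl group whose oxygen is O3. The imine `C/[CH:5]=[N:8]/C` has its double bond between C5 and N8; C5 bears a hydrogen and a methyl group, and N8 bears a methyl group. The product `C[C:7]1=[CH:6][C:2](=[O:9])[N:8](C)[C@H:5](C)[O:3]1` is one molecule with a six-membered ring of O3, C7, C6, C2, N8 and C5. In this ring, C7 carries a methyl group and C6 carries a hydrogen. C5 is bonded to O3, N8, a hydrogen and a methyl group, and it is a stereocentre, drawn with one configuration. N8 bears C2, C5 and its methyl group. C2 is a ring carbonyl carbon, with O9 outside the ring. A reaction energy is the difference between the separate, relaxed molecules of the two sides; electronic energies in the gas phase are used throughout; one set of geometries, optimised at B3LYP-D3(BJ)/def2-SVP, serves both levels. For this step the calculation gives a reaction energy of -42.0 kcal/mol at B3LYP-D3(BJ)/def2-SVP and of -33.1 kcal/mol at B3LYP-D3(BJ)/def2-TZVP; the shift is +8.9 kcal/mol. For this class (40 counted steps), the median shift is +11.1 kcal/mol and eight of ten fall between +8.6 kcal/mol and +12.3 kcal/mol; this step, one of those counted, lies inside that span. Given a further step of the class, add 11.1 kcal/mol to the value at B3LYP-D3(BJ)/def2-SVP, and the result estimates that step's reaction energy at B3LYP-D3(BJ)/def2-TZVP, with a margin of 2.5 kcal/mol, that span's farthest reach from its median; that margin is on the change of level alone. This step by the rule: -42.0 kcal/mol plus 11.1 kcal/mol comes to -30.9 kcal/mol, where B3LYP-D3(BJ)/def2-TZVP gives -33.1 kcal/mol, 2.2 kcal/mol away, inside the margin.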